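In `C[C:7](C)=[CH:9]Oc1ccccc1`, C7 carries two methyl groups and C9 carries the phenoxy group. In `[CH:1]#[N+:6][NH-:3]`, C1 carries one hydrogen, N6 is formally positive, and N3 carries one hydrogen and the formal negative charge. The step as drawn is `[CH:1]#[N+:6][NH-:3].C[C:7](C)=[CH:9]Oc1ccccc1>>C[C:7]1(C)[CH:1]=[N:6][NH:3][C@H:9]1Oc1ccccc1`. As drawn, from left to right, this step is a 1,3-dipolar cycloaddition of a nitrile imine to an alkene. Two bonds form, C1-C7 and N3-C9. C7-C9 drops to a single bond, and C1-N6 drops from a triple to a double bond. The product holds a five-membered ring.

From the structures, the phenoxy oxygen on C9 should push electron density onto C7. That carbon should pair with the electrophilic C1, and C9 should take N3. The forecaster reasoned that this matched orientation and a reactive dipole would give a low electronic barrier. The forecaster expected the two methyl groups on C7 to add to that barrier. The forecaster judged that turning a charge-separated dipole and an alkene into a ring would be strongly exothermic. The two methyl groups should trim that energy, and the forecaster thought that the nitrogen and oxygen sharing C9 would help a little.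

The level is ωB97M-V/def2-TZVP//B3LYP-D3(BJ)/def2-SVP in the gas phase, the energies are given in electronic energy and a barrier is counted from the separated molecules, unless something else is named. The calculation gives a 10.2 kcal/mol barrier at ωB97M-V/def2-TZVP//B3LYP-D3(BJ)/def2-SVP in the gas phase, in electronic energy, above the separated molecules. The blind forecast of 11.0 kcal/mol for the barrier in electronic energy above the separated molecules at ωB97M-V/def2-TZVP//B3LYP-D3(BJ)/def2-SVP in the gas phase was 0.8 kcal/mol too high, which counts as a hit.

The same saddle point can be quoted in other kinds of energy. With zero-point energy the step has an 11.6 kcal/mol barrier at ωB97M-V/def2-TZVP//B3LYP-D3(BJ)/def2-SVP in the gas phase, in electronic energy with zero-point energy, above the separated molecules. Enthalpy comes to an 11.0 kcal/mol barrier at ωB97M-V/def2-TZVP//B3LYP-D3(BJ)/def2-SVP in the gas phase, in enthalpy, above the separated molecules. Free energy brings a 24.0 kcal/mol barrier at ωB97M-V/def2-TZVP//B3LYP-D3(BJ)/def2-SVP in the gas phase, in free energy (harmonic, 1 atm), above the separated molecules. The treatment of low modes after Grimme gives each vibration an entropy between that of a harmonic oscillator and that of a free rotor, closer to the rotor the softer the vibration, while zero-point energy and enthalpy stay harmonic. This treatment leads to a 24.1 kcal/mol barrier at ωB97M-V/def2-TZVP//B3LYP-D3(BJ)/def2-SVP in the gas phase, in free energy (low modes after Grimme, 1 atm), above the separated molecules. A change of standard state brings a 22.1 kcal/mol barrier at ωB97M-V/def2-TZVP//B3LYP-D3(BJ)/def2-SVP in the gas phase, in free energy (harmonic, 1 M), above the separated molecules. The low modes after Grimme at that standard state give a 22.2 kcal/mol barrier at ωB97M-V/def2-TZVP//B3LYP-D3(BJ)/def2-SVP in the gas phase, in free energy (low modes after Grimme, 1 M), above the separated molecules.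

The count can also start from the complex that the two partners form, the minimum at the reactant end of the path. That second zero comes with a 14.5 kcal/mol barrier at ωB97M-V/def2-TZVP//B3LYP-D3(BJ)/def2-SVP in the gas phase, in electronic energy, above the complex of the two partners. Its free-energy counterpart is an 18.6 kcal/mol barrier at ωB97M-V/def2-TZVP//B3LYP-D3(BJ)/def2-SVP in the gas phase, in free energy (harmonic, 1 atm), above the complex of the two partners.

The step ends in `CC1(C)C=NN[C@H]1Oc1ccccc1`. The path has a reaction energy of -65.7 kcal/mol at ωB97M-V/def2-TZVP//B3LYP-D3(BJ)/def2-SVP in the gas phase, in electronic energy, between the minima at the two ends of the path. The smaller basis gives a reaction energy of -56.9 kcal/mol at B3LYP-D3(BJ)/def2-SVP in the gas phase, in electronic energy, between the minima at the two ends of the path. The two sides show a reaction energy of -69.9 kcal/mol at ωB97M-V/def2-TZVP//B3LYP-D3(BJ)/def2-SVP in the gas phase, in electronic energy, between the separate, relaxed molecules of the two sides. The blind forecast of -52.0 kcal/mol for the reaction energy in electronic energy between the separate, relaxed molecules of the two sides at ωB97M-V/def2-TZVP//B3LYP-D3(BJ)/def2-SVP in the gas phase was 17.9 kcal/mol too high.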